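In `CO[C:9](=[O:1])[N-:7][N+:6]#[C:4]c1ccc(Cl)cc1>>CO[c:9]1[o:1][c:4](-c2ccc(Cl)cc2)[n:6][n:7]1`, C4-O1 is the one bond that has to be made, and each link between atoms in the reactant is still present in the product. The step drawn here, read from left to right, is a ring closure of an N-acyl nitrile imine to a 1,3,4-oxadiazole. The ring closes through the carbonyl oxygen of the alkoxycarbonyl group on nitrogen, not through that group's alkoxy oxygen. The reactant is an open-chain molecule, neutral overall, that carries two formal charges: a negative one on N7 and a positive one on N6. O1 is the carbonyl oxygen on C9, and C9 also bears the methoxy group and N7. N6 is joined to N7 by a single bond and to C4 by a triple bond, and C4 carries a para-chlorophenyl group. The new bond ties the two ends of the chain O1, C9, N7, N6, C4 to each other. The product is a five-membered ring with two nitrogens and one oxygen, and it carries no formal charge. In a Kekulé drawing of the product, C9-O1 drops to a single bond, N7-C9 rises to a double bond, and C4-N6, triple in the reactant, is a double bond. In the ring, O1 stands between C4 and C9, the carbons that bear the para-chlorophenyl and methoxy groups. A reaction energy is the difference between the reactant and the product, each at its lowest located minimum; both levels are run on one set of geometries, from B3LYP-D3(BJ)/def2-SVP; the energies are electronic, in the gas phase. The reaction energy of this step is -22.5 kcal/mol at B3LYP-D3(BJ)/def2-SVP, -31.3 kcal/mol at ωB97M-V/def2-TZVP; that is a shift of -8.8 kcal/mol. Within the class, over 134 counted steps, the shift has its median at -8.9 kcal/mol; -9.7 kcal/mol to -8.1 kcal/mol holds eight of ten; this step is among those counted and lies inside that span. As to a further step of the class, take 8.9 kcal/mol off its reaction energy at B3LYP-D3(BJ)/def2-SVP to estimate the one at ωB97M-V/def2-TZVP; 0.8 kcal/mol is the margin, that span's farthest reach from its median; the margin is on the shift between the two levels alone, not on how accurate either level is. Worked on this step, -22.5 kcal/mol less 8.9 kcal/mol makes -31.4 kcal/mol, against -31.3 kcal/mol at ωB97M-V/def2-TZVP, 0.1 kcal/mol away, inside the margin; if the 8.9 kcal/mol is left out, the gap comes to 8.8 kcal/mol.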